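`Fc1c(F)c(F)c([N:1]=[N+:3]=[N-:5])c(F)c1F.CO/[CH:6]=[CH:4]/C#N`

Two new bonds have to be made, N1-C4 and N5-C6, in the reaction `Fc1c(F)c(F)c([N:1]=[N+:3]=[N-:5])c(F)c1F.CO/[CH:6]=[CH:4]/C#N>>CO[C@@H:6]1[N:5]=[N:3][N:1](c2c(F)c(F)c(F)c(F)c2F)[C@H:4]1C#N`. Nothing is drawn as breaking outright. Look at what the drawing does demand, though. C4-C6 drops to a single bond. N1-N3 drops to a single bond as well. N3-N5 is drawn double on both sides.

Check who is who. N1 is the azide nitrogen that carries the ring with five fluorine atoms, N5 is the terminal nitrogen with the formal minus charge, and N3, between them, has the formal plus charge. On the alkene, C6 carries the methoxy group and C4 the cyano group. The labels fix the pairing: the nitrogen bearing the ring goes to the carbon bearing the cyano group, and the terminal nitrogen goes to the carbon bearing the methoxy group. Count the atoms as a check: both partners appear whole in the drawn product, with nothing lost. A five-membered ring runs there through N1, N3, N5, C6 and C4, and N1 keeps its bond to the fluorinated ring. Both formal charges are gone, and C4 and C6 are both stereocentres. As drawn, from left to right, this step is a 1,3-dipolar cycloaddition of an azide to an alkene.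

A sceptic wants the terms fixed. By bond order is meant the Wiberg bond order in the IAO basis, by charge the IAO charge. The setting, unless another is named: electronic energy, B3LYP-D3(BJ)/def2-SVP, the gas phase, with a barrier measured from the complex of the two partners.

Start with the atoms of the two new bonds, N1 and C4, N5 and C6. How far apart do they stand at a point on the way up, and at what energy? The point at 27% of the stretch of the path in which the bonds change has an electronic energy at B3LYP-D3(BJ)/def2-SVP in the gas phase of 20.5 kcal/mol above the complex of the two partners, with 2.29 Å for N1-C4 (bond order 0.15), 2.25 Å for N5-C6 (0.20).

Where does the transition state lie? The transition state comes at 48% of the stretch of the path in which the bonds change. How far have the bond changes come there? Judged by how far the bond changes have come at the transition state, 41% on average (under 40% early, over 60% late), the transition state is central; the per cent of the stretch says where it lies on the way, which is another measure. And how high is it, really? The calculation gives a 24.5 kcal/mol barrier in electronic energy above the complex of the two partners at B3LYP-D3(BJ)/def2-SVP in the gas phase. A second opinion stands beside it: a 27.8 kcal/mol barrier in electronic energy above the complex of the two partners at ωB97M-V/def2-TZVP//B3LYP-D3(BJ)/def2-SVP in the gas phase. The path runs in one stage.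

Take N1-C4 and N5-C6 again, past the saddle point. What lengths and bond orders do they have? The point at 73% of the stretch of the path in which the bonds change has an electronic energy at B3LYP-D3(BJ)/def2-SVP in the gas phase of 16.3 kcal/mol above the complex of the two partners, with 1.86 Å for N1-C4 (bond order 0.64), 1.74 Å for N5-C6 (0.74). From the point at 73% of that stretch the energy has 24.7 kcal/mol yet to fall to the minimum at the product end of the path. Next comes a reaction energy of -8.4 kcal/mol in electronic energy between the minima at the two ends of the path at B3LYP-D3(BJ)/def2-SVP in the gas phase.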